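I start with the drawing. One partner is `N#C[C:3]1=[CH:8]C[CH:4]=[CH:2]1`, a five-membered ring with a cyano group on C3. C3 is double-bonded to C8 and single-bonded to C2, and C2 is double-bonded to C4. C8 and C4 are the two ends of the diene. C8 stands right next to the cyano-bearing C3. C4 stands next to C2, which carries only hydrogen. The other partner is `N#C[CH:1]=[CH2:7]`. C1 carries the second cyano group, and C7 is a methylene end.

Now the fork. I see two ways to pair the ends. The meta paths join C8 to C1 and C4 to C7. The para paths join C8 to C7 and C4 to C1. Each pairing comes in an endo and an exo form, and that gives four paths: exo meta, exo para, endo para and endo meta. The other bond changes are common to all four. C3-C2 rises to a double bond. C8-C3 drops to a single bond, C2-C4 drops to a single bond, and C1-C7 drops to a single bond. At each transition state the reacting atoms form a ring of six atoms. Written out for the exo meta path, the step is `N#C[C:3]1=[CH:8]C[CH:4]=[CH:2]1.N#C[CH:1]=[CH2:7]>>N#C[C:3]1=[CH:2][C@@H:4]2C[C@H:8]1[C@@H:1](C#N)[CH2:7]2`.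

Next, what one would expect from the structures. The forecaster reasoned that the cyano group on C3 would push the largest orbital amplitude onto C8. It reasoned that C7 would be the reactive end of the other partner, and that pairing C8 with C7 would be the well-matched combination. The forecaster judged that joining C8 to C1 would be mismatched and would cost dipole repulsion between the cyano groups. The forecaster expected that in endo para the cyano group on C1 would lie over C2 and attract the forming pi system. It expected the reverse order in the meta pair. The forecaster reasoned that in endo meta the two cyano groups would collide over C3. It reasoned that exo meta would keep them apart. The forecaster expected that the barriers would rise from endo para through exo para and exo meta to endo meta.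

Unless something else is named, an energy here is an electronic energy at ωB97M-V/def2-TZVP on geometries from B3LYP-D3(BJ)/def2-SVP in the gas phase, and a barrier is counted from the separated molecules. On the four barriers, the blind forecast that the barriers would rise in the order the endo para path, the exo para path, the exo meta path and the endo meta path holds as far as the calculation tells them apart: in rising order of the barrier in electronic energy above the separated molecules at ωB97M-V/def2-TZVP//B3LYP-D3(BJ)/def2-SVP in the gas phase: the exo para path, 14.5 kcal/mol, and the exo meta path, 14.9 kcal/mol, and the endo para path, 15.2 kcal/mol, about the same; the endo meta path, 16.8 kcal/mol.

I set the two exo paths side by side. The barrier in electronic energy above the separated molecules at ωB97M-V/def2-TZVP//B3LYP-D3(BJ)/def2-SVP in the gas phase of the exo meta path and that of the exo para path lie 0.4 kcal/mol apart, which counts as about the same. The exo para path and the exo meta path lie too close to name a winner. Now the two para paths. The barrier in electronic energy above the separated molecules at ωB97M-V/def2-TZVP//B3LYP-D3(BJ)/def2-SVP in the gas phase of the exo para path and that of the endo para path lie 0.7 kcal/mol apart, which counts as about the same. Then the exo para path beside the endo meta path: the barrier in electronic energy above the separated molecules at ωB97M-V/def2-TZVP//B3LYP-D3(BJ)/def2-SVP in the gas phase of the exo para path lies 2.3 kcal/mol below that of the endo meta path. For the whole series I write down a range of 2.3 kcal/mol between the lowest and the highest value of the barrier in electronic energy above the separated molecules at ωB97M-V/def2-TZVP//B3LYP-D3(BJ)/def2-SVP in the gas phase in the series.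

Now I walk each path to its transition state. By bond order is meant the Wiberg bond order in the IAO basis, at B3LYP-D3(BJ)/def2-SVP. The transition state is early in all four paths.

I take the exo para path. C8-C7 stands at 48% of its change in bond order at the transition state of the exo para path, and C4-C1 stands at 27% of its change in bond order. At the transition state of the exo para path, C8-C7 is further along than C4-C1. The two forming bonds have made 38% of their change in bond order on average at the transition state of the exo para path.

The endo para path comes next. C8-C7 stands at 47% of its change in bond order at the transition state of the endo para path, and C4-C1 stands at 27% of its change in bond order. C8-C7 is further along than C4-C1 at the transition state of the endo para path. The two forming bonds have made 37% of their change in bond order on average at the transition state of the endo para path.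

Now the exo meta path, where C8-C1 and C4-C7 are the new bonds. C8-C1 stands at 34% of its change in bond order at the transition state of the exo meta path, and C4-C7 stands at 43% of its change in bond order. The two forming bonds have made 38% of their change in bond order on average.

The endo meta path makes the same two bonds. C8-C1 stands at 33% of its change in bond order at the transition state of the endo meta path, and C4-C7 stands at 43% of its change in bond order. The two forming bonds have made 38% of their change in bond order on average.

How evenly do the two new bonds grow on each path? In rising order of the synchronicity at the transition state: the endo para path, 0.73, and the exo para path, 0.73, about the same; the endo meta path, 0.87, and the exo meta path, 0.88, about the same.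

Now the products. The exo meta path ends at `N#CC1=C[C@@H]2C[C@H]1[C@@H](C#N)C2` and comes to a reaction energy of -31.4 kcal/mol in electronic energy between the separate, relaxed molecules of the two sides at ωB97M-V/def2-TZVP//B3LYP-D3(BJ)/def2-SVP in the gas phase on the exo meta path. The exo para path ends at `N#CC1=C[C@@H]2C[C@H]1C[C@H]2C#N` and comes to a reaction energy of -31.5 kcal/mol in electronic energy between the separate, relaxed molecules of the two sides at ωB97M-V/def2-TZVP//B3LYP-D3(BJ)/def2-SVP in the gas phase on the exo para path. The endo para path ends at `N#CC1=C[C@H]2C[C@@H]1C[C@H]2C#N` and comes to a reaction energy of -31.3 kcal/mol in electronic energy between the separate, relaxed molecules of the two sides at ωB97M-V/def2-TZVP//B3LYP-D3(BJ)/def2-SVP in the gas phase on the endo para path. The endo meta path ends at `N#CC1=C[C@@H]2C[C@H](C#N)[C@H]1C2` and comes to a reaction energy of -30.4 kcal/mol in electronic energy between the separate, relaxed molecules of the two sides at ωB97M-V/def2-TZVP//B3LYP-D3(BJ)/def2-SVP in the gas phase on the endo meta path.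

One check remains on the barriers, with the method that made the geometries. The exo meta path has a barrier of 9.7 kcal/mol in electronic energy above the separated molecules at B3LYP-D3(BJ)/def2-SVP in the gas phase on the exo meta path. The exo para path has a barrier of 8.5 kcal/mol in electronic energy above the separated molecules at B3LYP-D3(BJ)/def2-SVP in the gas phase on the exo para path. The endo para path has a barrier of 9.3 kcal/mol in electronic energy above the separated molecules at B3LYP-D3(BJ)/def2-SVP in the gas phase on the endo para path. The endo meta path has a barrier of 11.3 kcal/mol in electronic energy above the separated molecules at B3LYP-D3(BJ)/def2-SVP in the gas phase on the endo meta path.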